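Bonds to track in `Clc1ccccc1[CH2:8][C:4][Cl:7]>>Clc1ccccc1/[CH:8]=[CH:4]\[Cl:7]`: H8-C4 forms and H8-C8 breaks. H8 moves from C8 to C4, and C8-C4 rises to a double bond. As drawn, C4 starts with two neighbours, C8 and Cl7, and ends with three. C8 starts with two hydrogens and keeps one, beside the chlorinated ring, which takes no part in the drawn change.

As drawn, from left to right, this step is a 1,2-shift of hydrogen in a singlet carbene.

Open questions for later me: how high is the climb for H8 on its way from C8 to C4? And which number deserves the name "barrier", given that one saddle point can be quoted in several kinds of energy, at several levels and in several media?

Convention before anything else: energies are given in electronic energy at ωB97M-V/def2-TZVP//B3LYP-D3(BJ)/def2-SVP in the gas phase, unless something else is named, and a barrier is counted from the reactant at its lowest located minimum. On that footing the calculation has a barrier of 11.2 kcal/mol in electronic energy above the reactant at its lowest located minimum at ωB97M-V/def2-TZVP//B3LYP-D3(BJ)/def2-SVP in the gas phase.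

Now walk up the kinds of energy, keeping the saddle point fixed. With zero-point energy included, the step has a barrier of 9.3 kcal/mol in electronic energy with zero-point energy above the reactant at its lowest located minimum at ωB97M-V/def2-TZVP//B3LYP-D3(BJ)/def2-SVP in the gas phase. Enthalpy comes next, with a barrier of 9.0 kcal/mol in enthalpy above the reactant at its lowest located minimum at ωB97M-V/def2-TZVP//B3LYP-D3(BJ)/def2-SVP in the gas phase.

The free energy of activation is the difference in free energy between the transition state and the reactant, at a stated temperature and standard state.

The harmonic treatment gives a barrier of 9.5 kcal/mol in free energy (harmonic, 1 atm) above the reactant at its lowest located minimum at ωB97M-V/def2-TZVP//B3LYP-D3(BJ)/def2-SVP in the gas phase. Switching the standard state, the step has a barrier of 9.5 kcal/mol in free energy (harmonic, 1 M) above the reactant at its lowest located minimum at ωB97M-V/def2-TZVP//B3LYP-D3(BJ)/def2-SVP in the gas phase. Treating the low modes after Grimme brings a barrier of 9.4 kcal/mol in free energy (low modes after Grimme, 1 atm) above the reactant at its lowest located minimum at ωB97M-V/def2-TZVP//B3LYP-D3(BJ)/def2-SVP in the gas phase. That treatment at the other standard state gives a barrier of 9.4 kcal/mol in free energy (low modes after Grimme, 1 M) above the reactant at its lowest located minimum at ωB97M-V/def2-TZVP//B3LYP-D3(BJ)/def2-SVP in the gas phase.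

The ladder can also be read as shifts at the level of the geometry. For zero-point energy, going from electronic energy to electronic energy with zero-point energy at B3LYP-D3(BJ)/def2-SVP in the gas phase lowers the barrier, counted from the reactant at its lowest located minimum, by 1.9 kcal/mol. For enthalpy, going from electronic energy to enthalpy at B3LYP-D3(BJ)/def2-SVP in the gas phase lowers the barrier, counted from the reactant at its lowest located minimum, by 2.2 kcal/mol. For free energy, going from electronic energy to free energy (harmonic, 1 atm) at B3LYP-D3(BJ)/def2-SVP in the gas phase lowers the barrier, counted from the reactant at its lowest located minimum, by 1.7 kcal/mol. With the Grimme treatment, going from electronic energy to free energy (low modes after Grimme, 1 atm) at B3LYP-D3(BJ)/def2-SVP in the gas phase lowers the barrier, counted from the reactant at its lowest located minimum, by 1.8 kcal/mol.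

What happens if the structures stay put and only the functional and basis change? Side by side, keeping the structures of the saddle point and of the minima on both sides as B3LYP-D3(BJ)/def2-SVP gave them, the barrier in electronic energy above the reactant at its lowest located minimum in the gas phase is 11.5 kcal/mol at B3LYP-D3(BJ)/def2-SVP, 10.3 kcal/mol at M06-2X/def2-TZVP, 10.8 kcal/mol at ωB97X-D/def2-SVP, 11.3 kcal/mol at ωB97X-D/def2-TZVP and 11.2 kcal/mol at ωB97M-V/def2-TZVP. Against the level of the geometry, each one gets its own line. Set against B3LYP-D3(BJ)/def2-SVP, M06-2X/def2-TZVP//B3LYP-D3(BJ)/def2-SVP lowers the barrier, counted from the reactant at its lowest located minimum, by 1.2 kcal/mol, both in electronic energy in the gas phase. Next, set against B3LYP-D3(BJ)/def2-SVP, ωB97X-D/def2-SVP//B3LYP-D3(BJ)/def2-SVP moves the barrier, counted from the reactant at its lowest located minimum, by 0.7 kcal/mol, which counts as about the same, both in electronic energy in the gas phase. With the larger basis, set against B3LYP-D3(BJ)/def2-SVP, ωB97X-D/def2-TZVP//B3LYP-D3(BJ)/def2-SVP moves the barrier, counted from the reactant at its lowest located minimum, by 0.2 kcal/mol, which counts as about the same, both in electronic energy in the gas phase.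

Last comes the medium: two solvents, two continuum models each, four entries to note. Going from the gas phase to a conductor-like polarizable continuum model of toluene at B3LYP-D3(BJ)/def2-SVP, in electronic energy, moves the barrier, counted from the reactant at its lowest located minimum, by 0.7 kcal/mol, which counts as about the same. The second model for that solvent is next: going from the gas phase to the SMD (solvation model based on density) continuum model of toluene at B3LYP-D3(BJ)/def2-SVP, in electronic energy, lowers the barrier, counted from the reactant at its lowest located minimum, by 1.2 kcal/mol. For the other solvent, going from the gas phase to a conductor-like polarizable continuum model of acetonitrile at B3LYP-D3(BJ)/def2-SVP, in electronic energy, lowers the barrier, counted from the reactant at its lowest located minimum, by 1.4 kcal/mol. Its second model completes the set: going from the gas phase to the SMD (solvation model based on density) continuum model of acetonitrile at B3LYP-D3(BJ)/def2-SVP, in electronic energy, lowers the barrier, counted from the reactant at its lowest located minimum, by 2.1 kcal/mol.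

Where does the step lead, once the former H8 sits on C4? The path shows a reaction energy in electronic energy between the minima at the two ends of the path at B3LYP-D3(BJ)/def2-SVP in the gas phase that comes to -59.6 kcal/mol. The step shows a reaction energy in electronic energy between the minima at the two ends of the path at ωB97M-V/def2-TZVP//B3LYP-D3(BJ)/def2-SVP in the gas phase that comes to -56.8 kcal/mol.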